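Let us put the two structures side by side on the board, `C[C:9](C[CH:4]=O)=[C:3](N)N` on the left and `C[C@]1(C(N)N)CC1=O` on the right, and begin where the forecaster began. On seeing them, the forecaster thought of an open chain that would fold up into a small ring bearing a carbonyl group. The forecaster pictured a carbon attack on the aldehyde carbon, and it reasoned that the aldehyde hydrogen would travel across to the diamino carbon in the same event.

Before we follow that reasoning, we read the drawing for ourselves. C9 carries a methyl group, a methylene group and the double bond to C3. C3 carries the two amino groups. The methylene group links C9 to the aldehyde carbon C4, which holds H4. In the product C9, the methylene carbon and C4 make a ring of three atoms, and the former H4 stands on C3. What has to happen is written in these atoms. C9-C4 forms. C3-H4 forms. C4-H4 breaks. C3-C9 drops to a single bond. The reacting atoms C3, C9, C4 and H4 form a ring of four atoms at the transition state.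

Now the forecaster's argument. It reasoned that the two amino groups would polarize the double bond, so that C9 should be a good nucleophile toward the carbonyl carbon. The forecaster argued that the small ring and the lost conjugation of the amino groups should place the product well above the reactant in energy. From that, the forecaster concluded that the transition state would look like the product, that is, late. The new ring bond was expected to be mostly made yet still stretched beyond its final value. The forecaster thought that the migrating hydrogen would already sit close to C3. A hydrogen shift coupled to the building of such a ring should be costly in the forecaster's view, and it expected a high barrier of the kind that uncatalyzed thermal hydrogen shifts have.

Let us go through what the calculation gives, starting with the geometry of the saddle point. We take the hydrogen's destination to begin with. H4 will end with C3-H4 at 1.12 Å at the product end of the path, and the optimised saddle point has C3-H4 at 1.52 Å at the transition state. The forecast of 1.35 Å for C3-H4 was 0.17 Å too short. On the side that the hydrogen leaves, we start from C4-H4 at 1.13 Å at the reactant end of the path and find C4-H4 at 1.40 Å at the transition state.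

Next the ring closure. The computed structure shows C9-C4 at 1.55 Å, and the path ends with C9-C4 at 1.47 Å at the product end of the path. On this distance, the blind forecast of 1.80 Å for C9-C4 at the transition state was 0.25 Å too long.

Lengths tell us where the atoms are; how far has each bond come? One convention must be fixed here: the charges are IAO charges and the bond orders are of Wiberg's kind, in the IAO basis, at B3LYP-D3(BJ)/def2-SVP. For the ring bond, C9-C4 stands at 83% of its change in bond order at the transition state. For the two bonds to the hydrogen, C4-H4 stands at 52% of its change in bond order, and C3-H4 stands at 42% of its change in bond order. As for the former double bond, we find a C3-C9 bond order of 0.99. Along the way, along the path C3-H4 lags behind C9-C4, and along the path C4-H4 and C3-H4 change together. On average the three forming and breaking bonds stand at 59% of their change in bond order at the transition state. That brings us to the place of the saddle point on the path: the blind forecast that the transition state would be late does not hold: the saddle point is central.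

What remains is the energy. For everything that comes now, the level is ωB97M-V/def2-TZVP//B3LYP-D3(BJ)/def2-SVP in the gas phase and the energies are given in electronic energy, unless something else is named; a barrier is counted from the minimum at the reactant end of the path. The two ends of the path are separated by a 25.0 kcal/mol reaction energy in electronic energy between the minima at the two ends of the path at ωB97M-V/def2-TZVP//B3LYP-D3(BJ)/def2-SVP in the gas phase. How high is the climb to the four-atom ring? We arrive at a 66.8 kcal/mol barrier in electronic energy above the minimum at the reactant end of the path at ωB97M-V/def2-TZVP//B3LYP-D3(BJ)/def2-SVP in the gas phase. The blind forecast of 55.0 kcal/mol for the barrier in electronic energy above the minimum at the reactant end of the path at ωB97M-V/def2-TZVP//B3LYP-D3(BJ)/def2-SVP in the gas phase was 11.8 kcal/mol too low.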